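`CCO[C:5]1=[CH:4][CH:6]=[CH:7][C:1](C)(C)[S:3]1>>CCO[C:5](/[CH:4]=[CH:6]\[CH:7]=[C:1](C)C)=[S:3]`

`C[C:1]1(C)[CH:7]=[CH:6][CH:4]=[C:5](F)[S:3]1>>C[C:1](C)=[CH:7]/[CH:6]=[CH:4]\[C:5](F)=[S:3]`

Each of the two reactions drawn here, read from left to right, is a six-electron ring opening of a 2H-thiopyran, in which the bond from sulfur to the saturated ring carbon breaks, to an open-chain thiocarbonyl compound with a cis middle double bond.

The single change between the two structures is the group on C5: the ethoxy member carries an ethoxy group there, attached through its oxygen, and the fluoro member carries a fluorine atom. The rest of the drawing is common to both. Each reactant is a six-membered ring of S3, C1, C7, C6, C4 and C5. C1 is the saturated ring carbon and bears two methyl groups; C7 and C6 are joined by a double bond, as are C4 and C5, and S3 bridges C5 and C1. One bond breaks, S3-C1, and none forms. In the same step S3-C5, C1-C7 and C6-C4 each rise to a double bond, while C7-C6 and C4-C5 each drop to a single bond. The varied group therefore stands on an atom that is neither end of the breaking bond: C5 is next to S3, and both of its bonds within the ring change order. Each product is an open chain. C5 stands at one end with its group and a double bond to S3, and C1 stands at the other end with its two methyl groups.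

A gap is called only where it is larger than 1.0 kcal/mol; one set of geometries, from B3LYP-D3(BJ)/def2-SVP, serves both levels; either member's barrier starts from the reactant at its lowest located minimum; the numbers compared are electronic energies in the gas phase.

The ethoxy member's barrier stands at 24.4 kcal/mol and the fluoro member's at 25.6 kcal/mol at M06-2X/def2-TZVP; between the two lies a gap of 1.2 kcal/mol, the ethoxy member being the lower.

At ωB97M-V/def2-TZVP one finds a barrier of 25.4 kcal/mol for the ethoxy member and of 26.6 kcal/mol for the fluoro member, a gap of 1.2 kcal/mol with the ethoxy member as the lower.

Set against M06-2X/def2-TZVP, ωB97M-V/def2-TZVP moves the ethoxy member's barrier by +1.0 kcal/mol and the fluoro member's by +1.0 kcal/mol: taken as the fluoro member's barrier less the ethoxy member's, the gap is +1.2 kcal/mol before the change and after, the same to the tenth.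

For the 263 pairs counted in this class, which 242 reactions make up, 1.2 kcal/mol is the median size of a barrier's move and 0.2 kcal/mol that of a gap's; eight of ten gaps move by 0.4 kcal/mol or less; among the 154 pairs with a called gap at M06-2X/def2-TZVP the order is the same at ωB97M-V/def2-TZVP for 148, the other way round for none and too close to call for 6; this pair is one of those counted.

As for a further pair of this class, the gap at M06-2X/def2-TZVP carries over to ωB97M-V/def2-TZVP as it is, within 0.4 kcal/mol in eight cases of ten; against a gap's 0.2 kcal/mol, a barrier's own median move is 1.2 kcal/mol: twice as much or more; none of these numbers says how accurate either level is.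

Here the gap moves by 0.0 kcal/mol, which is within the allowance of 0.4 kcal/mol; and the order stands: the lower barrier is the ethoxy member's at M06-2X/def2-TZVP and at ωB97M-V/def2-TZVP.

How often such an estimate holds was counted on some computed cases of the class; for further cases it may hold less often.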